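`C[C:6](C)=[O+:1][O-:7].Brc1ccc(CC[SH:8])cc1`

Two new bonds, C6-S8 and O7-H8, have to form and one, S8-H8, has to break in `C[C:6](C)=[O+:1][O-:7].Brc1ccc(CC[SH:8])cc1>>C[C:6](C)([O:1][OH:7])[S:8]CCc1ccc(Br)cc1`. As drawn, from left to right, this step is an addition of the S-H bond of a single thiol molecule across a carbonyl oxide, computed in the gas phase. Partner A is `C[C:6](C)=[O+:1][O-:7]`, which bears O1, C6 and O7, and partner B is `[SH:8]CCc1ccc(Br)cc1`, which bears S8 and H8.

Start with what the drawing can vouch for. C6 carries two methyl groups and a double bond to O1. O1 bears the formal positive charge, and O7, bonded to O1, bears the formal negative one. S8 stands at the end of a two-carbon chain on a benzene ring, with bromine para to that chain, and H8 sits on S8. In the product, C6-O1 drops to a single bond, C6 has two methyl groups, O1 and S8 as its neighbours, and H8 has moved to O7.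

The drawing is silent on everything else, and a careful reader has to ask for it. Which pairing of occupied and empty orbitals lies closer in energy? The gap from the HOMO of partner A to the LUMO of partner B at B3LYP-D3(BJ)/def2-SVP, 5.3 eV, is larger than the gap from the HOMO of partner B to the LUMO of partner A at B3LYP-D3(BJ)/def2-SVP, 4.8 eV.

Does S8 reach C6 in the same event that carries H8 across to O7, or does one change happen on its own? Along the path the bonds change in one stage. What does the saddle point look like? The optimised structure has C6-S8 at 2.76 Å and O7-H8 at 1.41 Å and S8-H8 at 1.52 Å at the transition state. A length by itself proves nothing, so what are the end points for comparison? The path starts from S8-H8 at 1.37 Å at the reactant end of the path, and it reaches C6-S8 at 1.87 Å at the product end of the path and O7-H8 at 0.97 Å.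

Lengths need a second measure beside them. Charges are IAO charges and bond orders are Wiberg bond orders in the IAO basis, at B3LYP-D3(BJ)/def2-SVP. How much of each change has happened at the saddle point? C6-S8 has covered 22% of the way to its product bond order at the transition state, O7-H8 has covered 32% of the way to its product bond order, and S8-H8 has covered 29% of the way to its product bond order. On average the three forming and breaking bonds stand at 28% of their change in bond order, and the transition state is early. What about C6-O1, which is on the list of things to check? The same structure has C6-O1 with a bond order of 1.40 at the transition state.

Do the two bonds at H8 really move as a pair? Along the path O7-H8 and S8-H8 change together, and O7-H8 and S8-H8 are about equally far along at the transition state. The motion across the saddle point is a further test. The structure has a single imaginary frequency of 638i cm-1. Which bonds carry that motion? O7-H8 makes up 62% of the stretching of the three forming and breaking bonds in the imaginary mode, S8-H8 makes up 36% of the stretching of the three forming and breaking bonds in the imaginary mode, and C6-S8 makes up 1% of the stretching of the three forming and breaking bonds in the imaginary mode.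

Only now does the height of the saddle point become the question, and a height needs a stated convention. The level is PBE0-D3(BJ)/def2-SVP//B3LYP-D3(BJ)/def2-SVP in the gas phase, the energies are given in electronic energy and a barrier is counted from the separated molecules, unless something else is named. The calculation arrives at a -8.4 kcal/mol barrier in electronic energy above the separated molecules at PBE0-D3(BJ)/def2-SVP//B3LYP-D3(BJ)/def2-SVP in the gas phase. Beside it stands a 3.1 kcal/mol barrier in electronic energy above the complex of the two partners at PBE0-D3(BJ)/def2-SVP//B3LYP-D3(BJ)/def2-SVP in the gas phase. One caution: in a basis of this size each partner borrows the other's basis functions once the two are close, which lowers the complex and the transition state by a few kcal/mol against the separated molecules (basis-set superposition). The minus sign means that the saddle point lies below the separated molecules, which first bind to a complex 11.5 kcal/mol below them.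

Where does the step end? The closing figure is a reaction energy of -44.5 kcal/mol in electronic energy between the separate, relaxed molecules of the two sides at PBE0-D3(BJ)/def2-SVP//B3LYP-D3(BJ)/def2-SVP in the gas phase.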